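Let us start with the drawing, class, and read it slowly. You have `COCc1ccc[c:5]([N+:9]#[C-:8])c1`. It is a six-membered benzene ring carrying two groups. One is a methoxymethyl group: a methylene carbon bound to the ring and then to an oxygen with a methyl on it. The other sits on C5, with a single ring carbon between C5 and the carbon that holds the methoxymethyl group. What is on C5? N9 is bound directly to the ring and has a formal positive charge. C8 is bound to N9 by a triple bond and has a formal negative charge. N9 is the one neighbour of C8, and C5 has no bond to C8 at all.

Now put the product beside it: `COCc1ccc[c:5]([C:8]#[N:9])c1`. The ring is the same, and the methoxymethyl group stands in the same place. On C5 you now find C8, N9 is the terminal atom, triple-bonded to C8, and neither atom carries a formal charge. Compare the two drawings and you can name what has to happen: C5-C8 forms and C5-N9 breaks. Every other bond is drawn the same on both sides.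

The step drawn here, read from left to right, is a rearrangement of an isocyanide to a nitrile.

So what do you want to know about it? Three things. How high is the barrier? Where along the path does the transition state lie? And do the two bonds change together or one after the other?

We need a convention for the numbers. Unless something else is named, an energy here is an electronic energy at B3LYP-D3(BJ)/def2-SVP in the gas phase, and a barrier is counted from the minimum at the reactant end of the path. By bond order is meant the Wiberg bond order in the IAO basis.

Now walk along the path. Keep your eye on C5, the atom that has to exchange one partner for another, and on its distance to each of the two atoms of the group. What do those two distances look like near the start of the stretch? At 1% of the stretch of the path in which the bonds change the electronic energy at B3LYP-D3(BJ)/def2-SVP in the gas phase is 18.3 kcal/mol above the minimum at the reactant end of the path, with C5-C8 at 2.29 Å (bond order 0.05), C5-N9 at 1.42 Å (0.97).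

Move on to the top of the path, the saddle point where the energy peaks. How high is it? For the climb the calculation finds a barrier of 42.1 kcal/mol in electronic energy above the minimum at the reactant end of the path at B3LYP-D3(BJ)/def2-SVP in the gas phase, and beside it stands a barrier of 37.2 kcal/mol in electronic energy above the minimum at the reactant end of the path at ωB97M-V/def2-TZVP//B3LYP-D3(BJ)/def2-SVP in the gas phase.

Where on the stretch does that top stand? The transition state lies at 63% of the stretch of the path in which the bonds change, and judged by how far the bond changes have come, the transition state is late.

Now the third question. Take each of the two bonds on its own and find the place on the stretch that marks its change. C5-C8 reaches half of its change at 54% of the stretch of the path in which the bonds change, and C5-N9 reaches half of its change at 57% of that stretch. And the overall shape of the profile? The path runs in one stage.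

Go on over the top now and look once more at C5 and the two atoms around it. What has become of the two distances and their bond orders near the close of the stretch? At 98% of the stretch of the path in which the bonds change the electronic energy at B3LYP-D3(BJ)/def2-SVP in the gas phase is 22.0 kcal/mol above the minimum at the reactant end of the path, with C5-C8 at 1.49 Å (bond order 0.99), C5-N9 at 2.21 Å (0.05). The point at 98% of that stretch is not the path's end: its energy stands 41.2 kcal/mol above the minimum at the product end of the path. For the step as drawn, the calculation gives a reaction energy of -19.2 kcal/mol in electronic energy between the minima at the two ends of the path at B3LYP-D3(BJ)/def2-SVP in the gas phase.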